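What could the forecaster see? It saw the structures, the bonds that change, the level and the medium. It saw no number of the calculation. I go to the same drawing: `c1cc(/[C:4](C)=[NH+:9]\c2c(/N=N/c3cc(C)ccc3)cc(C)cc2)ccc1F.c1[cH:3][c:8](C)[nH:7]c1.c1ccc(OP(Oc2ccccc2)([O-])=O)cc1>>c1(C)cc(c([NH:9][C@@:4](c2ccc(cc2)F)(C)[C@@H:3]2C=C[NH+:7]=[C:8]2C)cc1)/N=N/c1cccc(c1)C.c1ccc(cc1)OP(Oc1ccccc1)([O-])=O`.

In kind, the step is an addition of an indole or pyrrole to an iminium ion, with a phosphate beside both.

I read it side by side. On the reactant side C4 is double-bonded to N9, and N9 bears the positive charge. On the product side C4-C3 is a new bond. C4-N9 falls to a single bond there, and so does C3-C8. C8-N7 becomes double, and N7 bears the positive charge. The phosphate is drawn unchanged on both sides. I commit to that reading.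

Now the forecaster's reasoning. The forecaster reasoned that the ring would attack C4 through C3. It thought the phosphate would pair with the iminium and reduce its electrophilicity. It argued that the charge would move from N9 to the ring, while the anion would have to bridge the two sites. Turning the ring non-aromatic should add further cost. Forming a quaternary centre at C4 should add cost as well. The para-fluorophenyl group should temper reactivity too. Against this, the methyl group on C8 should help the developing cation, and the pyrrole should be a strong nucleophile. The forecaster expected the product side to lie above the reactants and the transition state to be fairly late. It expected the forming C4-C3 bond to be shorter than in an early attack because of that late character. It expected that bond to be clearly partial.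

Now the energies: values are gas-phase electronic energy, measured from the path's first minimum, unless noted; in that minimum the molecules form a single complex. OrbMol v2 (a neural network potential) provided the structures and energies.

How high is the climb? The calculation finds a barrier that comes to 21.5 kcal/mol. The blind forecast of 15.0 kcal/mol for the barrier turned out 6.5 kcal/mol too low. The path was traced from one starting conformer.

Next, the energy of the step as a whole. I get a 17.3 kcal/mol reaction energy between the two end minima, where the products lie together as an ion pair.

Now the bonds. Wiberg bond orders stem from GFN2-xTB. The saddle point shows a C4-C3 bond order of 0.46 at the saddle and a C4-N9 bond order of 1.27. In the ring I read a C3-C8 bond order of 1.20 and a C8-N7 bond order of 1.45.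

I take the new bond by its length. The optimised structures have C4-C3 measuring 1.61 Å in the path's last minimum and a C4-C3 distance of 1.99 Å at the saddle point. The forecast of 2.10 Å for C4-C3 lay 0.11 Å too long. The potential was trained to match ωB97M-V with def2-TZVPD. To match DFT on like steps, the energy of the saddle point was raised by four tenths of a kcal/mol.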